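How far along its path does the saddle point of this step lie, and does that go with the rest of its class?

Begin at the reactant end of the path, before any bond has started to change. The step as drawn runs `N#CCC/[C:9]([CH2:6]CC#N)=[O+:8]/[O-:1]>>N#CCC/[C:9](=[CH:6]\CC#N)[O:8][OH:1]`. The step drawn here, read from left to right, is a 1,4-shift of a hydrogen from the syn alkyl group of a carbonyl oxide to its end oxygen.

Take the reactant `N#CCC[C:9]([CH2:6]CC#N)=[O+:8][O-:1]` atom by atom. C9 is the carbon of the carbonyl oxide. It is joined by a double bond to O8, and O8 is joined by a single bond to O1. O8 bears the formal positive charge and O1 the formal negative one. C9 also carries two chains that are alike as drawn: each consists of two methylene groups and ends in a cyano group. C6 is the methylene carbon of one of these chains, and it is bonded directly to C9. On C6 sit H6, another hydrogen and a cyanomethyl group. The reacting atoms themselves bear no cyano group; on C6 the nearest one stands at the end of that cyanomethyl group, and on C9 one stands at the end of each chain.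

Now follow H6. It travels from one end of the atom chain C6, C9, O8, O1 to the other. H6-C6 breaks and H6-O1 forms. One bond is made to hydrogen and one is lost from it. Between these two atoms the drawing changes as well: C6-C9 rises to a double bond, and C9-O8 drops to a single bond.

The product end is `N#CC/[CH:6]=[C:9](\CCC#N)[O:8][OH:1]`. Here C9 and C6 form a carbon-carbon double bond. C9 carries O8 by a single bond and keeps its untouched chain with the cyano group at its end. C6 keeps its remaining hydrogen and its cyanomethyl group. O8 and O1 are still joined, and O1 now carries the former H6, so a hydroperoxide group stands on C9. The formal charges of the reactant are gone from the drawing, and the product is a neutral molecule with no charged atom.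

At B3LYP-D3(BJ)/def2-SVP in the gas phase: electronic energies, counted from the minimum at the reactant end of the path; a bond's progress is the share made of its change in Wiberg bond order between the path's two ends. The barrier comes to 14.7 kcal/mol, the reaction energy to -18.0 kcal/mol. At the saddle point H6-O1 measures 1.37 Å (bond order 0.37) and H6-C6 measures 1.34 Å (bond order 0.50). The 54 steps of its class, computed alike, have a median of 44% for how far the two forming and breaking bonds have come at the saddle point, and eight of ten lie between 42% and 48%; here it is 43% on the mean: this step lies at the lower edge of that span, within a point of its end. Halved at the median of their reaction energies, -17.3 kcal/mol, these steps show a median of 43% at the saddle points of the more downhill half and of 46% in the other half: 3 points apart, the more downhill half the less far along, but step by step the tie is weak (a correlation of +0.27 between reaction energy and progress; under +0.50): in this class the two halves do not part clearly; this step is of the more downhill half. The 167 classes computed alike, cut in three by their median reaction energies: in the most downhill third (-107.9 kcal/mol to -35.0 kcal/mol) the classes' saddle points lie at a median of 26%, in the middle third at 39%, in the third at the uphill end (-7.8 kcal/mol to +38.4 kcal/mol) at 51%; this step's class, at -17.3 kcal/mol, is of the middle third; for related steps textbooks know this direction, the more downhill the earlier the saddle point, as the Hammond postulate. Eight of ten or more of the steps of this step's class keep within 4 points of its median; allow for as much on a next step of the class.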